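Which atoms make up the ring in which the bonds change in `CC[N+:6](=[CH2:4])[O-:1].C[C:3]#[CH:2]>>CC[N:6]1[CH2:4][C:3](C)=[CH:2][O:1]1`? At the saddle point the reacting atoms form a ring of five: O1, N6 and C4 come from `[CH2:4]=[N+:6]([O-:1])CC`, and C2 and C3 come from `[CH:2]#[C:3]C`. The ethyl group on N6 and the methyl group on C3 are attached to that ring and are no part of it.

What does each partner bring to the ring? In `[CH2:4]=[N+:6]([O-:1])CC` the three atoms form a chain: C4 is a methylene end joined to N6 by a double bond, N6 carries the ethyl group and a formal plus charge, and O1 is joined to N6 by a single bond and carries a formal minus charge. In `[CH:2]#[C:3]C` the two atoms are joined by a triple bond: C2 is the end that bears a hydrogen, and C3 bears the methyl group. So the chain offers two ends, C4 and O1, and the triple bond offers two carbons.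

Which end meets which carbon? The drawn product settles it: in `CC[N:6]1[CH2:4][C:3](C)=[CH:2][O:1]1`, C4 is bonded to C3 and O1 is bonded to C2. So C4-C3 forms and O1-C2 forms, two new bonds, and the methyl-bearing carbon stands next to the methylene C4.

What becomes of the bonds already present? C3-C2 drops to a double bond, and C4-N6 drops to a single bond. N6-O1 is drawn single on both sides. The formal charges on N6 and O1 belong to the reactant alone: `CC[N:6]1[CH2:4][C:3](C)=[CH:2][O:1]1` is drawn neutral, as a ring of five atoms closed through O1, C2, C3, C4 and N6.

Each number in a solvent rests on single points at the gas-phase geometries, in electronic energy at B3LYP-D3(BJ)/def2-SVP, and is set against the gas phase; the barrier is counted from the complex of the two partners; up to 0.5 kcal/mol counts as about the same. The calculation gives this step a barrier of 17.0 kcal/mol in the gas phase.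

Acetonitrile raises the barrier by 2.0 kcal/mol in the conductor-like model and raises it by 1.6 kcal/mol in SMD. Toluene raises the barrier by 1.1 kcal/mol in the conductor-like model and raises it by 0.9 kcal/mol in SMD. Of the two solvents in the conductor-like model, acetonitrile gives the higher barrier, by 0.9 kcal/mol.

The charges are IAO charges. The labelled atoms are O1, N6 and C4 of `[CH2:4]=[N+:6]([O-:1])CC` and C2 and C3 of `[CH:2]#[C:3]C`: at them C4-C3 and O1-C2 form, C4-N6 drops to a single bond and C3-C2 drops to a double bond. Signs aside, the labelled atoms bear 0.29 e less charge at the transition state than at the reactant end of the path. In every 100 steps computed alike whose labelled atoms bear over 0.10 e less charge, signs aside, at the transition state, acetonitrile in the conductor-like model lowers the barrier in 31, raises it in 33 and leaves it about the same in 36: this step belongs to the 33 with the higher barrier; in SMD acetonitrile raises this step's barrier.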